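Describe the course of the step `C[Si](C)(C)C[C:5]1=[N:3][C@H:2](C)[CH2:4]1>>C[Si](C)(C)C[C:5](=[CH2:4])/[N:3]=[CH:2]/C`, from the reactant end of its path to the product end, and give its barrier.

The step drawn here, read from left to right, is a four-electron ring opening of a 1-azetine.

The reactant `C[C@@H:2]1[CH2:4][C:5](C[Si](C)(C)C)=[N:3]1` is a four-membered ring with one nitrogen atom and one carbon-nitrogen double bond. C2 carries a methyl group and one hydrogen, and with N3 and C4 as its other neighbours it is a stereocentre as drawn. C5 carries a trimethylsilylmethyl group, that is, a methylene linked to a silicon atom with three methyl groups. N3 has only C2 and C5 as neighbours. C4 is the ring methylene, bonded to C2 and to C5.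

The product `[CH2:4]=[C:5](C[Si](C)(C)C)/[N:3]=[CH:2]/C` is an open chain that runs C4, C5, N3, C2, with the methyl group still on C2 and the trimethylsilylmethyl group still on C5. C4 has C5 as its one heavy neighbour, as a terminal methylene. C2 now has three neighbours, N3, the methyl group and one hydrogen, and the stereocentre of the reactant is gone.

Between the two structures, C4-C2 breaks. C4-C5 rises to a double bond and N3-C2 rises to a double bond. C5-N3 drops to a single bond. The silicon atom and its methyl groups carry no changing bond.

From here on, energies are given in electronic energy at B3LYP-D3(BJ)/def2-SVP in the gas phase, unless something else is named, and a barrier is counted from the minimum at the reactant end of the path. For the bonds, the charges are IAO charges and the bond orders are of Wiberg's kind, in the IAO basis.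

What happens to C4-C2 along the path? At 24% of the stretch of the path in which the bonds change the electronic energy at B3LYP-D3(BJ)/def2-SVP in the gas phase is 28.6 kcal/mol above the minimum at the reactant end of the path, with C4-C2 at 1.98 Å (bond order 0.78).

Where does the transition state lie? The transition state comes at 38% of the stretch of the path in which the bonds change, and judged by how far the bond changes have come, the transition state is central.

How high is the barrier? The calculation finds a barrier in electronic energy above the minimum at the reactant end of the path at B3LYP-D3(BJ)/def2-SVP in the gas phase that comes to 32.4 kcal/mol. Beside it stands a barrier in electronic energy above the minimum at the reactant end of the path at ωB97M-V/def2-TZVP//B3LYP-D3(BJ)/def2-SVP in the gas phase that comes to 35.2 kcal/mol.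

Where along the stretch does C4-C2 reach the middle of its change? C4-C2 is half changed at 41% of the stretch of the path in which the bonds change.

In how many stages do the bonds change? Along the path the bonds change in one stage.

C4-C2 is again the bond to read. At 100% of the stretch of the path in which the bonds change the electronic energy at B3LYP-D3(BJ)/def2-SVP in the gas phase is 9.2 kcal/mol above the minimum at the reactant end of the path, with C4-C2 at 2.61 Å (bond order 0.11).

The point at 100% of that stretch is not the path's end: its energy stands 14.6 kcal/mol above the minimum at the product end of the path. The step has a reaction energy of -5.4 kcal/mol in electronic energy between the minima at the two ends of the path at B3LYP-D3(BJ)/def2-SVP in the gas phase.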